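What could the forecaster see, and what could it not? It saw the structures, the bonds that change, the level, the medium and the question asked; it saw no number of the calculation. The reaction as drawn is `c1ncccc1-c1cc([C@]([NH+:6]2CCCC2)(OC)[O-:4])ncc1.[nH:5]1cccc[c:1]1=[O:7]>>C1CCC[N:6]1[C@]([OH:4])(OC)c1nccc(c1)-c1cnccc1.[c:1]1([OH:7])[n:5]cccc1`.

What happens here is a proton relay by way of 2-pyridone which converts a zwitterionic tetrahedral adduct into the neutral form.

In the substrate, N6 bears H6 and a formal positive charge, and O4 bears a formal negative charge; both atoms are bonded to one carbon. In the pyridone, N5 bears H5, and C1 carries O7 as a carbonyl oxygen. Two bonds form, O4-H5 and H6-O7, and two break, N6-H6 and N5-H5. What has to be known? What is the barrier, and how long are N6-H6 and N5-H5 in the transition structure?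

The forecaster reasoned that a charge-separated adduct should be poorly stabilised in the gas phase. It expected the removal of that charge separation to pay for what it mistook for the less favoured tautomer of the pyridone; in the gas phase, the hydroxy form is in fact slightly the more stable. The forecaster judged that a pre-organised ring and little heavy-atom reorganisation should hold the barrier down. For the lengths, the forecaster reasoned that the alkoxide oxygen O4 should be a strong base and that the N5-H5 bond should be fairly acidic. It expected N5-H5 to be clearly stretched at the transition state. The forecaster reasoned that O7 should become strongly basic only once the pyridone had lost H5. It expected N6-H6 to be only moderately extended at the transition state.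

What can be set against this reasoning? Behind both geometries and energies stands OrbMol v2, a neural network potential. Values are gas-phase electronic energy, measured from the starting minimum; at the reactant end the molecules lie together as one complex.

What is the energy balance of the step? The calculation arrives at a reaction energy that comes to -3.0 kcal/mol between the path's two minima, with the products together as one complex.

And what is the barrier? This step has a barrier of 4.5 kcal/mol; the blind forecast of 2.5 kcal/mol for the barrier lies 2.0 kcal/mol under the calculated value. The barrier is counted from one arrangement and conformer of the partners, and a lower one may exist.

What of the bonds that form? The optimised structures show O4-H5 of length 0.99 Å at the path's product end and H6-O7 measuring 1.00 Å in the path's last minimum. H6-O7 at the saddle point, 1.47 Å, is longer than O4-H5, 1.13 Å.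

How far has each bond changed at the saddle point? The Wiberg bond orders come from GFN2-xTB. The saddle point shows O4-H5 with a bond order of 0.54 at the transition state and H6-O7 with a bond order of 0.21. Among the bonds that break, it shows N6-H6 with a bond order of 0.67 and N5-H5 with a bond order of 0.33. For the ring carbonyl, the computed structure has O7-C1 with a bond order of 1.39.

What remains to be known is how long the two breaking bonds are. On the ammonium side, the optimised structures show N6-H6 of length 1.04 Å at the start of the path and N6-H6 measuring 1.11 Å at the saddle point. The guess of 1.12 Å for N6-H6 is 0.01 Å longer than the calculated value.

On the pyridone side, the computed structures have N5-H5 of length 1.05 Å at the reactant end and N5-H5 measuring 1.37 Å in the transition structure. The guess of 1.25 Å for N5-H5 is 0.12 Å shorter than the calculated value. The potential mimics ωB97M-V with def2-TZVPD. The energy of the saddle point was lowered by three tenths of a kcal/mol, to match DFT on related steps. Electronic energies include no zero-point energy, and a hydrogen moves in this step.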